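`C[CH:6]=[N+:2]=[N-:4].CS[C:1]#[C:3]C>>CS[C:1]1=[C:3](C)[C@@H:6](C)[N:2]=[N:4]1`

`C[CH:6]=[N+:2]=[N-:4].C[C:3]#[C:1]C(F)(F)F>>C[C@H:6]1[N:2]=[N:4][C:1](C(F)(F)F)=[C:3]1C`

Each of the two reactions drawn here, read from left to right, is a 1,3-dipolar cycloaddition of a diazo compound to an alkyne.

The methylthio member carries a methylthio group on C1 where the trifluoromethyl member carries a trifluoromethyl group, and this is the single change between the two drawings. In both members the diazo compound is diazoethane: C6 bears a methyl group and a hydrogen and is doubly bonded to N2, the central nitrogen, which has a formal positive charge; N2 is doubly bonded to N4, the terminal nitrogen, which has a formal negative charge. The other molecule is an alkyne whose triple bond joins C1 to C3, and C3 bears a methyl group in both members. Two bonds form, C6-C3 and N4-C1, and none breaks. C6-N2 drops to a single bond, and C3-C1 drops to a double bond. The changed group stands directly on C1, an atom that gains a bond. In the methylthio member it is attached through a sulfur atom that also bears a methyl group; in the trifluoromethyl member, through a carbon atom bearing three fluorines. Each product is a five-membered ring of C1, C3, C6, N2 and N4, with a double bond between C1 and C3 and another between N2 and N4.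

Either member's barrier starts from the separated molecules; which barrier is the lower is said only for gaps over 1.0 kcal/mol; all barriers here are electronic energies from one level, B3LYP-D3(BJ)/def2-SVP; both media use one set of geometries, optimised in the gas phase. The barriers in the gas phase are 11.4 kcal/mol for the methylthio member and 9.8 kcal/mol for the trifluoromethyl member: the trifluoromethyl member has the lower barrier, by 1.6 kcal/mol. In a conductor-like polarizable continuum model of acetonitrile one finds a barrier of 11.7 kcal/mol for the methylthio member and of 9.1 kcal/mol for the trifluoromethyl member, a gap of 2.6 kcal/mol with the trifluoromethyl member as the lower. Set against the gas phase, the conductor-like model of acetonitrile moves the methylthio member's barrier by +0.3 kcal/mol and the trifluoromethyl member's by -0.7 kcal/mol: the gap (the trifluoromethyl member's barrier less the methylthio member's) goes from -1.6 kcal/mol to -2.6 kcal/mol and so moves by 1.0 kcal/mol. For the 326 pairs counted in this class, which 312 reactions make up, barriers move by 1.5 kcal/mol in the median, gaps by 0.6 kcal/mol, each taken without its sign; in eight of ten pairs the gap moves by 1.4 kcal/mol at most; of the 225 pairs whose gap is called in the gas phase, the order in the conductor-like model of acetonitrile is the same in 203, the reverse in 1 and too close to call in 21; this pair is one of those counted. When a further pair of the class is taken up, the gap in the gas phase carries over to the conductor-like model of acetonitrile as it is, within 1.4 kcal/mol in eight cases of ten; a single barrier is another matter: its median move, 1.5 kcal/mol, is at least twice the gap's, 0.6 kcal/mol; how true the continuum model is lies outside these numbers. Worked on this pair: a move of 1.0 kcal/mol, within the allowance of 1.4 kcal/mol; and the order stands: the lower barrier is the trifluoromethyl member's in the gas phase and in the conductor-like model of acetonitrile.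

How often such an estimate holds was counted on some computed cases of the class; for further cases it may hold less often.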